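How far does the barrier of this ring opening differ from one level of theory to the next?

Start with the drawing: `C[C:7]1(C)[O:8][CH:2]=[C:3]1Br>>C[C:7](C)=[C:3](Br)[CH:2]=[O:8]`. The reactant holds a four-membered ring. Going round it, we meet C7, O8, C2 and C3. C7 carries two methyl groups and is bonded to both O8 and C3. C3 carries the bromine, and C2 carries one hydrogen, with a double bond between C2 and C3. Now read across the arrow. O8-C7 breaks, and the ring is gone. C3-C7 rises to a double bond, O8-C2 rises to a double bond, and C2-C3 drops to a single bond. The open product has a carbonyl group at C2, and the bromine stays on C3.

The step drawn here, read from left to right, is a four-electron ring opening of a 2H-oxete.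

The saddle point and the minima on both sides were optimised at B3LYP-D3(BJ)/def2-SVP, and each other level here is a single point on those structures. A barrier joins the saddle point to the reactant, and a reaction energy joins the two minima, so every such number draws on two structures. Two questions are open. How high is the barrier at the level of the geometry, and what energy separates the two ends? And what does each other level give for this same saddle point?

Unless the sentence names something else, read every energy as electronic energy at B3LYP-D3(BJ)/def2-SVP in the gas phase and every barrier as measured from the reactant at its lowest located minimum. Opening the ring takes a barrier that comes to 24.1 kcal/mol in electronic energy above the reactant at its lowest located minimum at B3LYP-D3(BJ)/def2-SVP in the gas phase. The whole step carries a -26.1 kcal/mol reaction energy in electronic energy between the reactant and the product, each at its lowest located minimum at B3LYP-D3(BJ)/def2-SVP in the gas phase.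

Hold the basis set and turn to B3LYP/def2-SVP. The ring opening now takes a barrier that comes to 24.7 kcal/mol in electronic energy above the reactant at its lowest located minimum at B3LYP/def2-SVP//B3LYP-D3(BJ)/def2-SVP in the gas phase, and the step carries a -25.5 kcal/mol reaction energy in electronic energy between the reactant and the product, each at its lowest located minimum at B3LYP/def2-SVP//B3LYP-D3(BJ)/def2-SVP in the gas phase. How large is the shift? With B3LYP-D3(BJ)/def2-SVP as the reference, B3LYP/def2-SVP//B3LYP-D3(BJ)/def2-SVP moves the barrier, counted from the reactant at its lowest located minimum, by no more than 0.6 kcal/mol, in electronic energy in the gas phase: the two values count as about the same.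

What about PBE0-D3(BJ)/def2-SVP, on that same basis set? For the ring opening we get a barrier that comes to 28.0 kcal/mol in electronic energy above the reactant at its lowest located minimum at PBE0-D3(BJ)/def2-SVP//B3LYP-D3(BJ)/def2-SVP in the gas phase, and the step carries a -21.7 kcal/mol reaction energy in electronic energy between the reactant and the product, each at its lowest located minimum at PBE0-D3(BJ)/def2-SVP//B3LYP-D3(BJ)/def2-SVP in the gas phase. With B3LYP-D3(BJ)/def2-SVP as the reference, PBE0-D3(BJ)/def2-SVP//B3LYP-D3(BJ)/def2-SVP gives a barrier, counted from the reactant at its lowest located minimum, that is 3.9 kcal/mol higher, in electronic energy in the gas phase.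

Now change the basis set, with B3LYP-D3(BJ)/def2-TZVP. Breaking O8-C7 here takes a barrier that comes to 22.2 kcal/mol in electronic energy above the reactant at its lowest located minimum at B3LYP-D3(BJ)/def2-TZVP//B3LYP-D3(BJ)/def2-SVP in the gas phase, and the step carries a -26.4 kcal/mol reaction energy in electronic energy between the reactant and the product, each at its lowest located minimum at B3LYP-D3(BJ)/def2-TZVP//B3LYP-D3(BJ)/def2-SVP in the gas phase. With B3LYP-D3(BJ)/def2-SVP as the reference, B3LYP-D3(BJ)/def2-TZVP//B3LYP-D3(BJ)/def2-SVP gives a barrier, counted from the reactant at its lowest located minimum, that is 1.9 kcal/mol lower, in electronic energy in the gas phase.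

That leaves M06-2X/def2-TZVP, on this same basis set. The ring opening comes with a barrier that comes to 30.8 kcal/mol in electronic energy above the reactant at its lowest located minimum at M06-2X/def2-TZVP//B3LYP-D3(BJ)/def2-SVP in the gas phase, and the step carries a -21.4 kcal/mol reaction energy in electronic energy between the reactant and the product, each at its lowest located minimum at M06-2X/def2-TZVP//B3LYP-D3(BJ)/def2-SVP in the gas phase. With B3LYP-D3(BJ)/def2-SVP as the reference, M06-2X/def2-TZVP//B3LYP-D3(BJ)/def2-SVP gives a barrier, counted from the reactant at its lowest located minimum, that is 6.7 kcal/mol higher, in electronic energy in the gas phase.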